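`[H]/N=[CH:1]\[C@@H:4](C)[CH2:9][O:8]O`

Who sits where: C1 is the carbon of an imine group, with one hydrogen on it and one on the nitrogen; C4 next to it bears a methyl group and a hydrogen; C9 is a methylene, and it holds O8, the oxygen of the hydroperoxide group bonded to carbon. As drawn: `[H]/N=[CH:1]\[C@@H:4](C)[CH2:9][O:8]O>>C[CH:4]=[CH2:9].[H]/N=[CH:1]\[O:8]O`. The steps of one class all share one pattern of changing bonds between the same elements; in this step a carbon-oxygen bond forms, a carbon-carbon bond breaks, a carbon-oxygen bond breaks and a carbon-carbon single bond becomes a double bond; the members are steps that start from one molecule, taken from two public data sets and computed anew. Membership goes by the changing bonds and by which of them share an atom, not by what else the molecule bears; the largest member has 10 non-hydrogen atoms. The reactant is one open chain of seven non-hydrogen atoms: four carbons, a nitrogen and two oxygens. C4 is its one stereocentre. One molecule gives two. C9-O8 breaks and C1-O8 forms, carrying the hydroperoxide group from C9 across to C1. C4-C1 breaks, and the chain comes apart between the imine carbon and the stereocentre. At the saddle point C1, C4, C9 and O8 make a ring of four atoms. C4-C9 rises to a double bond, which gives propene, `[CH2:9]=[CH:4]C`, with the methyl group on C4 and two hydrogens on C9. The other fragment, `[H]/N=[CH:1]\[O:8]O`, has C1 bearing its hydrogen, the imine nitrogen and O8. Electronic energies in the gas phase, barriers from the minimum at the reactant end of the path; both levels on geometries from B3LYP-D3(BJ)/def2-SVP. This step's barrier reads 78.0 kcal/mol at M06-2X/def2-TZVP and 76.3 kcal/mol at ωB97M-V/def2-TZVP, a move by -1.7 kcal/mol. For that change the class's median is -2.2 kcal/mol over 343 steps computed alike; eight of ten lie between -3.1 kcal/mol and -0.5 kcal/mol; this step lies inside that span. The barrier at ωB97M-V/def2-TZVP of a next step computed alike is estimated by its barrier at M06-2X/def2-TZVP with the class's median added, give or take 1.7 kcal/mol: eight of ten or more of the counted steps lay inside. On this step itself the barrier at M06-2X/def2-TZVP lies 1.7 kcal/mol from the one at ωB97M-V/def2-TZVP; the median added brings it to 75.8 kcal/mol, 0.5 kcal/mol away: within the allowance. This step is itself among the 343 steps counted.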